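How far does the barrier of `C/[C:9](=[CH:8]/[C:3](c1ccncc1)=[O:6])[O:5][SiH:2](C)C>>C[C:9](/[CH:8]=[C:3](/c1ccncc1)[O:6][SiH:2](C)C)=[O:5]` move between two kinds of calculation, and what do I allow for on a next step of its kind?

Let us start with the bonds to silicon: O6-Si2 has to be made, and O5-Si2 has to be broken. As drawn, from left to right, this step is a 1,5-shift of a silyl group between the two oxygens of a silyl enol ether of a 1,3-dicarbonyl compound.

Now take the reactant as drawn, reading it from the left. A methyl group sits on C9, and C9 carries a double bond to C8 and a single bond to O5. O5 links C9 to Si2. Besides O5, the silicon atom bears two methyl groups and one hydrogen. C8 bears one hydrogen and joins C9 to C3. C3 is a carbonyl carbon: it has a double bond to O6, and its third neighbour is a pyridine ring. That ring has six atoms, five carbons and one nitrogen, and C3 is attached at the ring carbon opposite the nitrogen. The chain O5, C9, C8, C3, O6 connects the two oxygens, and every bond that changes lies along this chain or at silicon.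

Go along the chain from the O5 end. C9-O5 rises to a double bond, and C8-C9 drops to a single bond. In the product, C9 therefore bears the methyl group and a carbonyl oxygen, O5, which has lost silicon. C3-C8 rises to a double bond, and O6-C3 drops to a single bond. C3 now bears the pyridine ring and O6, and O6 bears Si2 with its two methyl groups and its hydrogen. C8 keeps its one hydrogen, and the pyridine ring is unchanged as drawn.

On geometries from B3LYP-D3(BJ)/def2-SVP throughout: electronic energies in the gas phase, with barriers from the reactant at its lowest located minimum. 7.1 kcal/mol at B3LYP/def2-SVP, 6.5 kcal/mol at B3LYP-D3(BJ)/def2-SVP: this step's barrier moves by -0.6 kcal/mol between the two. Eight of ten of the 96 steps of its class computed alike show a move between -0.8 kcal/mol and +0.4 kcal/mol, with a median of -0.3 kcal/mol: this step lies inside that span. A small median move, -0.3 kcal/mol: what counts on a next step of this class computed alike is the allowance, 0.7 kcal/mol around the barrier at B3LYP/def2-SVP with the median added: it held in eight of ten or more of these steps. For this step too the sum came within the allowance: 6.8 kcal/mol, 0.3 kcal/mol from its barrier at B3LYP-D3(BJ)/def2-SVP; with nothing added the two barriers lie 0.6 kcal/mol apart; this step is one of the 96 steps counted.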